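`C=[CH:7][CH2:2][NH:8][CH:1]=O`

A ring of four reacting atoms, C1, N8, C2 and C7, stands at the saddle point of the step `C=[CH:7][CH2:2][NH:8][CH:1]=O>>[NH:8]=[CH2:2].C=[CH:7][CH:1]=O`. The steps classed with this one are steps that start from one molecule, taken from two public data sets and computed anew; they share one pattern of bonds with it: a carbon-carbon bond forms, a carbon-carbon bond breaks, a carbon-nitrogen bond breaks and a carbon-nitrogen single bond becomes a double bond. Membership goes by the changing bonds and by which of them share an atom, not by what else the molecule bears; the largest member has 10 non-hydrogen atoms. The reactant is a formamide whose nitrogen carries an allyl group. C1 is the formyl carbon: it bears one hydrogen and a double bond to oxygen, and its remaining bond runs to N8. N8 bears one hydrogen and is bonded to C1 and to C2. C2 is a methylene carbon that links N8 to C7. C7 is an alkene carbon with one hydrogen and a double bond to an unlabelled terminal methylene carbon. C1 and C7 are unbonded in the reactant, with N8 and C2 between them along the chain. Two bonds break and one forms: N8-C1 breaks, C2-C7 breaks, and C1-C7 forms. C2-N8 rises to a double bond. One molecule gives two. The new C1-C7 bond belongs to propenal, where C7 now bears the formyl group. The new double bond between C2 and N8 belongs to methanimine, where C2 bears two hydrogens and N8 bears one. Measured from the minimum at the reactant end of the path, the two barriers share one level, B3LYP-D3(BJ)/def2-SVP, which also gave geometries and harmonic frequencies; the gas counts as ideal, 1 atm, 298.15 K; in this class one molecule passes through the saddle point. Three terms lead from the electronic barrier to the free energy of activation: zero-point energy, thermal enthalpy, and minus the temperature times the entropy, each as a change. -1.9 kcal/mol: that is the correction of this step, whose barrier is 95.0 kcal/mol in electronic energy and 93.1 kcal/mol in free energy. Counted over 151 of the class's steps, the correction has a median of -3.0 kcal/mol; the middle four fifths reach from -4.1 kcal/mol to -1.5 kcal/mol; the step told here lies inside that range. With 3.0 kcal/mol taken off, the electronic barrier met the barrier in free energy within 1.5 kcal/mol in at least four of five counted steps; the same serves for a further step of the class. For this step the median correction gives 92.0 kcal/mol, the computed barrier 93.1 kcal/mol: a gap of 1.1 kcal/mol, inside the margin.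

How often such an estimate holds was counted on some computed cases of the class; for further cases it may hold less often.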